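Look at the drawings first. Both starting materials, `C[C@H:3]1[CH2:8][CH:1]=[N:6]1` and `Fc1ccc([C@@H:3]2[CH2:8][CH:1]=[N:6]2)cc1`, are four-membered rings with one nitrogen and one carbon-nitrogen double bond. The ring atoms run C3, C8, C1, N6. C8 is a methylene, C1 carries one hydrogen and its double bond to N6, and C3 is bonded to both N6 and C8. The one thing that changes sits on C3: a methyl group in one member, a 4-fluorophenyl group in the other. The fluorine lies at the opposite end of that benzene ring from the carbon attached to C3.

The varied group stands directly on a reacting atom. C8-C3 breaks, N6-C3 rises to a double bond, C8-C1 rises to a double bond and C1-N6 drops to a single bond. The ring opens to a chain, `C=C/N=C/C` or `C=C/N=C/c1ccc(F)cc1`, and the varied group ends up on the carbon of the new carbon-nitrogen double bond.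

From the structures alone, the forecaster reasoned that the group on C3 would matter mainly at the transition state. It reasoned that an aryl ring could overlap with the p orbital developing on C3 as C8-C3 stretches. A methyl group was expected to give only weak help of this kind. The forecaster thought the fluorine would be a small perturbation, so that the ring should behave much like a plain phenyl group. The forecaster expected the 4-fluorophenyl member to have the lower barrier, and it guessed a definite size for the gap between the two members.

What follows is electronic energy at ωB97M-V/def2-TZVP on geometries from B3LYP-D3(BJ)/def2-SVP in the gas phase wherever nothing else is named, with each barrier counted from the reactant at its lowest located minimum. The blind forecast that the 4-fluorophenyl member would have the lower barrier holds: the barrier in electronic energy above the reactant at its lowest located minimum at ωB97M-V/def2-TZVP//B3LYP-D3(BJ)/def2-SVP in the gas phase for the 4-fluorophenyl member, 29.4 kcal/mol, is lower than that for the methyl member, 33.9 kcal/mol. As to the size, the blind forecast of 4.0 kcal/mol for the gap by which the 4-fluorophenyl member would lie below the other, both barriers taken in electronic energy above the reactant at its lowest located minimum at ωB97M-V/def2-TZVP//B3LYP-D3(BJ)/def2-SVP in the gas phase, came out 0.5 kcal/mol too small, which counts as a hit. Read from one member to the other, the barrier in electronic energy above the reactant at its lowest located minimum at ωB97M-V/def2-TZVP//B3LYP-D3(BJ)/def2-SVP in the gas phase of the methyl member lies 4.5 kcal/mol above that of the 4-fluorophenyl member.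

Now the transition states, taken bond by bond. The varied group sits at one end of C8-C3, and that is the bond a chemist asks about here. By bond order is meant the Wiberg bond order in the IAO basis, at B3LYP-D3(BJ)/def2-SVP. For this breaking bond, the share of its change in bond order that C8-C3 has made at the transition state of the 4-fluorophenyl member, 44%, and that at the transition state of the methyl member, 43%, are about the same. As for the position of the saddle point on the path from ring to chain, the transition state is central in both members.

Where the step ends comes next, with the ring open and the chain made. The reaction energy in electronic energy between the separate, relaxed molecules of the two sides at ωB97M-V/def2-TZVP//B3LYP-D3(BJ)/def2-SVP in the gas phase for the methyl member, -6.3 kcal/mol, is higher than that for the 4-fluorophenyl member, -9.6 kcal/mol. For a last look at the two members, the barrier in electronic energy above the reactant at its lowest located minimum at B3LYP-D3(BJ)/def2-SVP in the gas phase for the methyl member, 31.3 kcal/mol, is higher than that for the 4-fluorophenyl member, 25.5 kcal/mol.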